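`C=[C:9](C)[N:7](O)[C:1](=[O:2])[NH2:4]`

Student: How much does the barrier of this fragmentation depend on the level at which it is evaluated?

Tutor: Begin with the bonds. C9-N4 forms, N7-C9 breaks, and C1-N4 breaks. You can read this off the labelled reaction `C=[C:9](C)[N:7](O)[C:1](=[O:2])[NH2:4]>>C=[C:9](C)[NH2:4].O[N:7]=[C:1]=[O:2]`. In the reactant `C=[C:9](C)[N:7](O)[C:1]([NH2:4])=[O:2]` the propenyl carbon C9 is attached to N7, which also carries a hydroxyl group and the carbonyl carbon C1. C1 in turn holds O2 and the amino nitrogen N4. In the products, N4 sits on C9, giving `C=[C:9](C)[NH2:4]`, and what remains of the molecule leaves as `[O:2]=[C:1]=[N:7]O`, where N7-C1 rises to a double bond. At the saddle point the atoms C9, N7, C1 and N4 make up a four-membered ring of reacting atoms, with O2 outside that ring.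

Now we need an energy, and with it a convention: the level is B3LYP-D3(BJ)/def2-SVP in the gas phase and the energies are given in electronic energy, unless something else is named; a barrier is counted from the minimum at the reactant end of the path. The saddle point and the minima on both sides were optimised at that level, and every other level is a single point on those geometries.

What is open? What does the dispersion term do to the barrier? What does each of the two other levels do to it? How high is the barrier at each?

Take the dispersion term to begin with: at B3LYP-D3(BJ)/def2-SVP, in electronic energy, the D3(BJ) dispersion term moves the barrier, counted from the minimum at the reactant end of the path, by 0.1 kcal/mol, which counts as about the same. Next comes a change of level: set against B3LYP-D3(BJ)/def2-SVP, M06-2X/def2-TZVP//B3LYP-D3(BJ)/def2-SVP raises the barrier, counted from the minimum at the reactant end of the path, by 1.2 kcal/mol, both in electronic energy in the gas phase. For the remaining level, set against B3LYP-D3(BJ)/def2-SVP, ωB97M-V/def2-TZVP//B3LYP-D3(BJ)/def2-SVP moves the barrier, counted from the minimum at the reactant end of the path, by 0.7 kcal/mol, which counts as about the same, both in electronic energy in the gas phase.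

With the shifts told, here are the barriers themselves, in the same order of levels. At the geometry's own level the step has a 75.6 kcal/mol barrier in electronic energy above the minimum at the reactant end of the path at B3LYP-D3(BJ)/def2-SVP in the gas phase. With the dispersion term left out, the computed value is a 75.5 kcal/mol barrier in electronic energy above the minimum at the reactant end of the path at B3LYP/def2-SVP//B3LYP-D3(BJ)/def2-SVP in the gas phase. The next single point gives a 76.8 kcal/mol barrier in electronic energy above the minimum at the reactant end of the path at M06-2X/def2-TZVP//B3LYP-D3(BJ)/def2-SVP in the gas phase. The last single point yields a 74.9 kcal/mol barrier in electronic energy above the minimum at the reactant end of the path at ωB97M-V/def2-TZVP//B3LYP-D3(BJ)/def2-SVP in the gas phase.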